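What happens when `O=C=CC(=O)C(F)(F)F` meets `O=CC1OCCO1`, and how high is the barrier on the way?

Good question, and we can start from the drawing alone: `FC(F)(F)[C:1]([CH:8]=[C:10]=[O:3])=[O:5].C1COC([CH:2]=[O:7])O1>>FC(F)(F)[C:1]1=[CH:8][C:10](=[O:3])[O:7][C@H:2](C2OCCO2)[O:5]1`

In the first molecule, C1 carries a trifluoromethyl group and the carbonyl oxygen O5. C1 is also joined to C8, and C8 is joined to the ketene carbon C10, which holds O3. In the second molecule, the aldehyde carbon C2 carries O7 and a dioxolane ring. Comparing the two sides of the drawing, O5-C2 forms and C10-O7 forms. C1-C8 rises to a double bond. O5-C1 drops to a single bond. C8-C10 drops to a single bond. C2-O7 drops to a single bond. The product as drawn holds a six-membered ring.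

As drawn, from left to right, this step is a [4+2] cycloaddition of an alpha-oxoketene with a carbonyl compound to a 1,3-dioxin-4-one.

Here is what a forecaster would say from the structures alone. The forecaster reasoned that C10 should be strongly electrophilic. It reasoned that the trifluoromethyl group on C1 would pull further density out of the conjugated system. The forecaster expected the lone pair of O7 to engage C10 readily. It expected the same group to make O5 a poorer nucleophile. It thought that C2 should be only moderately electrophilic. The forecaster expected C10-O7 to change first and O5-C2 to close afterward. The forecaster pictured a single transition state with two distinguishable stages of bond formation. It expected that transition state to sit around the middle of the path. The forecaster reasoned that C10 and the polarised aldehyde should match well.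

Now we follow the path itself. Energies are given in electronic energy at B3LYP-D3(BJ)/def2-SVP in the gas phase, unless something else is named, and a barrier is counted from the complex of the two partners. By bond order is meant the Wiberg bond order in the IAO basis, by charge the IAO charge.

Keep your eye on O5-C2 and C10-O7: 25% into the stretch of the path in which the bonds change, the electronic energy at B3LYP-D3(BJ)/def2-SVP in the gas phase stands at 1.5 kcal/mol above the complex of the two partners; O5-C2 is 2.20 Å long (bond order 0.15), C10-O7 is 2.15 Å long (0.17).

Where does the transition state lie? The transition state comes at 34% of the stretch of the path in which the bonds change. The blind forecast that the transition state would be central does not hold: judged by how far the bond changes have come at the transition state, 20% on average (under 40% early, over 60% late), the transition state is early; the per cent of the stretch says where it lies on the way, which is another measure.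

How high is the barrier? The calculation gives a barrier of 4.2 kcal/mol in electronic energy above the complex of the two partners at ωB97M-V/def2-TZVP//B3LYP-D3(BJ)/def2-SVP in the gas phase. Alongside it stands the path's own figure, a barrier of 1.7 kcal/mol in electronic energy above the complex of the two partners at B3LYP-D3(BJ)/def2-SVP in the gas phase. The blind forecast of 14.0 kcal/mol for the barrier in electronic energy above the complex of the two partners at B3LYP-D3(BJ)/def2-SVP in the gas phase was 12.3 kcal/mol too high.

Do C10-O7 and O5-C2 change together or one after the other? C10-O7 and O5-C2 are about equally far along at the transition state.

And where along the path does each bond reach its midpoint? C10-O7 is half changed at 60% of the stretch of the path in which the bonds change, and O5-C2 is half changed at 65% of that stretch. On the sequence, the blind forecast that C10-O7 would change before O5-C2 along the path stays open: the calculation does not settle it. As for the shape of the path, the forecast that the path would run in two stages holds: the path runs in two stages through a single transition state, with no minimum between them.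

Now look again at O5 and C2, and at C10 and O7: 75% into the stretch of the path in which the bonds change, the electronic energy at B3LYP-D3(BJ)/def2-SVP in the gas phase stands at 7.9 kcal/mol below the complex of the two partners; O5-C2 is 1.77 Å long (bond order 0.60), C10-O7 is 1.60 Å long (0.69).

The point at 75% of that stretch is not the path's end: its energy stands 18.4 kcal/mol above the minimum at the product end of the path. The step has a reaction energy in electronic energy between the minima at the two ends of the path at B3LYP-D3(BJ)/def2-SVP in the gas phase that comes to -26.3 kcal/mol.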